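Methyl member: `C[CH:2]=[C:9]=O.O=[N+]([O-])c1cccc([CH:8]=[O:3])c1>>C[C@H:2]1[C:9](=O)[O:3][C@@H:8]1c1cccc([N+](=O)[O-])c1`

Fluoro member: `O=[C:9]=[CH:2]F.O=[N+]([O-])c1cccc([CH:8]=[O:3])c1>>O=[N+]([O-])c1cccc([C@@H:8]2[C@@H:2](F)[C:9](=O)[O:3]2)c1`

The pair shown is made of two reactions of a single class: from left to right as drawn, a [2+2] cycloaddition of a ketene with a carbonyl compound to a beta-lactone each time.

One swap separates the two structures: the methyl group on C2 in the methyl member is a fluorine atom in the fluoro member. Left-hand side, each member: two separate molecules. One is the ketene, with C2 double-bonded to C9 and C9 double-bonded to its oxygen; C2 carries one hydrogen plus the methyl group or the fluorine. The other is common to both members: a benzaldehyde with a nitro group meta to the formyl carbon C8, whose double bond to O3 is the carbonyl that reacts. Right-hand side, each member: one molecule, a beta-lactone, with a four-membered ring of C2, C9, O3 and C8. Two bonds stand there that are absent on the left: C2-C8 forms and C9-O3 forms. Same bookkeeping for both members on the old bonds: C2-C9 drops to a single bond, and C8-O3 drops to a single bond. C9 ends up as the lactone carbonyl carbon, O3 as the ring oxygen. Now the changed group: it stands directly on C2 on both sides, so on an atom whose bonds change. On the left, that atom is the ketene end; on the right, it is a ring carbon bonded to both C8 and C9.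

Lower means more negative or less positive, and a lower member is named only where the two differ by more than 1.0 kcal/mol; the same structures, optimised at B3LYP-D3(BJ)/def2-SVP, are used for both kinds of energy, and the harmonic frequencies come from that level; what is compared throughout is the reaction energy at B3LYP-D3(BJ)/def2-SVP in the gas phase; either member's reaction energy is a difference between the separate, relaxed molecules of the two sides: right-hand side less left-hand side; the conditions behind a free energy are an ideal gas at 1 atm for each molecule, and 298.15 K; where two molecules become one, the free motion of two is traded for vibration in one, and the entropy so lost puts the reaction energy in free energy above the electronic one.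

The methyl member's reaction energy in electronic energy amounts to -30.5 kcal/mol, the fluoro member's to -39.7 kcal/mol: a difference of 9.2 kcal/mol, and the fluoro member lies lower.

In free energy the reaction energy of the methyl member is -13.4 kcal/mol and that of the fluoro member -22.7 kcal/mol; the fluoro member's reaction energy is the lower of the two, by 9.3 kcal/mol.

Run the fluoro member's reaction forwards and the methyl member's backwards, on paper: the energy of that exchange is the fluoro member's reaction energy less the methyl member's.

As the kind of energy changes, the methyl member's reaction energy shifts by +17.1 kcal/mol, the fluoro member's by +17.0 kcal/mol; the difference was -9.2 kcal/mol and becomes -9.3 kcal/mol: a change of 0.1 kcal/mol.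

In this class, where 461 pairs of 357 reactions are counted, the median sizes are 18.1 kcal/mol for the shift of a reaction energy and 0.3 kcal/mol for the change of a difference; in eight pairs out of ten the change stays at 0.7 kcal/mol or less; 393 pairs can be ranked in electronic energy, and in free energy the ranking is unchanged in 378, reversed in none and lost, as too close, in 15; that count includes this pair.

On a further pair from this class, estimate the difference in free energy by the one in electronic energy; eight times out of ten the two lie within 0.7 kcal/mol; in 378 of the 393 ranked pairs the lower member stays the same; for a single reaction energy the median shift is 18.1 kcal/mol, two times the difference's 0.3 kcal/mol or more; agreement between the two settings is counted; the accuracy of the harmonic treatment is a separate matter.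

For this pair the rule is off by 0.1 kcal/mol, a miss within the 0.7 kcal/mol that covers eight pairs in ten; the fluoro member stays the lower member, in electronic energy and in free energy.

How often such an estimate holds was counted on some computed cases of the class; for further cases it may hold less often.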